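Take `CC[C:6](=[O:8])/[CH:1]=[C:9](/C)[O:5][SiH:4](C)C>>CC/[C:6]([O:8][SiH:4](C)C)=[CH:1]/[C:9](C)=[O:5]` and ask which bonds have to be made and which have to be broken. You need one new bond, O8-Si4, and you have to break one old bond, O5-Si4. As drawn, from left to right, this step is a 1,5-shift of a silyl group between the two oxygens of a silyl enol ether of a 1,3-dicarbonyl compound.

Now look at the reactant, `CC[C:6](=[O:8])/[CH:1]=[C:9](/C)[O:5][SiH:4](C)C`. What do you find at the reacting atoms? C6 is a carbonyl carbon: it carries a double bond to O8, an ethyl group and a single bond to C1. C1 bears one hydrogen and is joined by a double bond to C9. C9 carries a methyl group and O5, and O5 links it to silicon. And what is on Si4? One hydrogen and two methyl groups, and these stay in place as drawn, as do the ethyl group on C6 and the methyl group on C9. The chain between the two oxygens runs O8, C6, C1, C9, O5, and Si4 stands at the O5 end of it.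

What else has to change along that chain? Four bonds change their order. C6-C1 rises to a double bond, and C9-O5 rises to a double bond. O8-C6 drops to a single bond, and C1-C9 drops to a single bond.

What is new in the product, `CC/[C:6](=[CH:1]/[C:9](C)=[O:5])[O:8][SiH:4](C)C`? Si4 now stands on O8, C6 bears O8, its ethyl group and a double bond to C1, and C9 is a carbonyl carbon with O5 as its oxygen.

Both barriers are electronic energies in the gas phase, counted from the reactant at its lowest located minimum, on geometries from B3LYP-D3(BJ)/def2-SVP. This step's barrier reads 7.5 kcal/mol at B3LYP/def2-SVP and 7.4 kcal/mol at B3LYP-D3(BJ)/def2-SVP, a move by -0.1 kcal/mol. Eight of ten of the 96 steps of its class computed alike show a move between -0.8 kcal/mol and +0.4 kcal/mol, with a median of -0.3 kcal/mol: this step lies inside that span. The class's median move, -0.3 kcal/mol, is small: what counts on a next step of this class computed alike is the allowance: the barrier at B3LYP/def2-SVP with the median added came within 0.7 kcal/mol of the barrier at B3LYP-D3(BJ)/def2-SVP in eight of ten or more of these steps. For this step too the sum came within the allowance: 7.2 kcal/mol, 0.2 kcal/mol from its barrier at B3LYP-D3(BJ)/def2-SVP; taken as it is, the barrier at B3LYP/def2-SVP misses that at B3LYP-D3(BJ)/def2-SVP by 0.1 kcal/mol; this step is one of the 96 steps counted.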